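What flanks the reacting atoms in `c1coc(C/[C:5](=[O+:8]/[O-:9])[CH2:7]c2ncco2)n1>>c1coc(C/[C:5]([O:8][OH:9])=[CH:7]\c2ncco2)n1`? C5 carries two methylene arms, each ending in an oxazole ring, and it is doubly bonded to O8. O8 bears a positive formal charge and is joined to O9, which bears a negative one and holds no hydrogen.

As drawn, from left to right, this step is a 1,4-shift of a hydrogen from the syn alkyl group of a carbonyl oxide to its end oxygen.

Which atom supplies the hydrogen? C7 is one of the two methylene carbons on C5. It holds H7, a second hydrogen and the ring carbon that lies between the ring oxygen and the ring nitrogen. The two arms are alike as drawn, and the labels pick out C7 as the reacting one.

What are the rings? Each oxazole ring has five members, with one oxygen and one nitrogen, and each is attached to its arm through the carbon between those two atoms.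

Which bonds change? H7-C7 breaks and H7-O9 forms. C7-C5 rises to a double bond, and C5-O8 drops to a single bond.

What is new in the product? C5 now bears a hydroperoxy group, with the former H7 on O9, and C7 now bears a single hydrogen beside its ring. The formal charges on O8 and O9 are gone, and the product is drawn neutral.

Measured from the reactant at its lowest located minimum, the two barriers share one level, B3LYP-D3(BJ)/def2-SVP in the gas phase, which also gave geometries and harmonic frequencies; in this class one molecule passes through the saddle point.

At absolute zero the vibrations still hold energy, the zero-point energy; its change up to the saddle point corrects the electronic barrier.

This step's barrier is 13.2 kcal/mol in electronic energy and 10.5 kcal/mol with zero-point energy: a correction of -2.7 kcal/mol.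

52 steps of the class are counted: their median correction is -2.7 kcal/mol, and four of five run from -3.1 kcal/mol to -2.4 kcal/mol; this step's correction lies inside that range.

For a further step of the class: its electronic barrier less 2.7 kcal/mol, margin 0.4 kcal/mol: enough in at least four of five counted steps.

For this step the median correction gives 10.5 kcal/mol, the computed barrier 10.5 kcal/mol: a gap of 0.0 kcal/mol, inside the margin.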